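`C[C:1]1=[C:2](c2ncco2)[N:5](C)[C:6](=[O:8])[C:9]1=O`

Where on its path does the saddle point of this step lie, and how does that place compare with the other steps of its class?

The answer starts from the groups on the structures. A methyl group sits on C1 and a second methyl group sits on N5. C2 carries an oxazole ring, joined through the oxazole carbon that stands between the oxazole nitrogen and the oxazole oxygen. C6 bears the carbonyl oxygen O8, and C9 bears a carbonyl oxygen of its own, which has no label. The reaction as drawn is `C[C:1]1=[C:2](c2ncco2)[N:5](C)[C:6](=[O:8])[C:9]1=O>>C[C:1](/[C:2](c1ncco1)=[N:5]/C)=[C:9]=O.[C-:6]#[O+:8]`. The step drawn here, read from left to right, is a loss of carbon monoxide from a pyrrole-2,3-dione to an imidoylketene.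

The reactant `C[C:1]1=[C:2](c2ncco2)[N:5](C)[C:6](=[O:8])[C:9]1=O` is built on a five-membered ring of C1, C2, N5, C6 and C9, with a double bond between C1 and C2. The two carbonyl carbons C6 and C9 are neighbours in this ring. C6 is bonded to N5 as well, as the carbonyl carbon of an amide, and C9 is bonded to C1, as the carbonyl carbon of a ketone. C6 carries no carbon group outside the ring: its three neighbours are N5, C9 and O8.

Two bonds break, N5-C6 and C6-C9, and these are the two ring bonds of C6. No new bond between two separate atoms forms in the drawn reaction. C6 leaves the ring with O8 attached, and C6-O8 rises to a triple bond in the carbon monoxide `[C-]#[O+]`. The ring is open in what remains, and the bonding in that chain shifts along its atoms. N5-C2 rises to a double bond, which gives an imine with the methyl group still on N5 and the oxazole ring still on C2. C1-C2 drops to a single bond. C9-C1 rises to a double bond, and C9 with its oxygen becomes the end of the ketene unit, with the methyl group still on C1. The imidoylketene `C/N=C(/C(C)=C=O)c1ncco1` is therefore an open chain, and one molecule of reactant gives two molecules of product. The oxazole ring keeps all its atoms and bonds in the drawn reaction.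

How far a bond has come means the share that it has made of its change in Wiberg bond order between the path's two ends; energies are electronic, at B3LYP-D3(BJ)/def2-SVP, in the gas phase, counted from the minimum at the reactant end of the path. The step has a barrier of 53.4 kcal/mol and a reaction energy of +44.5 kcal/mol. The saddle point in numbers: N5-C6 2.12 Å (bond order 0.29) and C6-C9 2.28 Å (bond order 0.23). On the mean the two breaking bonds have come 75% of their way at the saddle point; the 49 steps of its class computed alike show a median of 75%, eight of ten between 71% and 78%: this step lies inside that span. Halved at the median of their reaction energies, +39.7 kcal/mol, these steps show a median of 73% at the saddle points of the less uphill half and of 75% in the other half: in this class the bonds have come less far at the saddle points of the less uphill steps; this step is of the more uphill half. The 87 classes computed alike, cut in three by their median reaction energies: in the most downhill third (-107.9 kcal/mol to -31.5 kcal/mol) the classes' saddle points lie at a median of 27%, in the middle third at 39%, in the third at the uphill end (-9.5 kcal/mol to +39.7 kcal/mol) at 51%; this step's class, at +39.7 kcal/mol, is of the last third; for related steps textbooks know this direction, the more downhill the earlier the saddle point, as the Hammond postulate. Within 4 points of the median of this step's class: there lie eight of ten or more of its steps, and so much a next step of the class has to allow for; less far the less uphill that next step is. On the same geometries the more reliable ωB97M-V/def2-TZVP gives this step a barrier of 49.1 kcal/mol and a reaction energy of +34.2 kcal/mol. At ωB97M-V/def2-TZVP the median reaction energy for this step's class would be about +31 kcal/mol in place of +39.7 kcal/mol.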